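Groups at the reacting atoms first, in this reaction: `C1CC1[N+:5](=[CH2:7])[O-:3].O=C1OC[CH:2]=[CH:8]1>>O=C1OC[C@@H:2]2[O:3][N:5](C3CC3)[CH2:7][C@H:8]12`. The step drawn here, read from left to right, is a 1,3-dipolar cycloaddition of a nitrone to an alkene. In the nitrone, N5 carries the cyclopropyl group and a formal plus charge, O3 carries a formal minus charge, and C7 is a methylene end, double-bonded to N5. The alkene partner is a five-membered lactone with its double bond, C8-C2, inside the ring. C8 sits right next to the carbonyl carbon. C2 sits next to the ring methylene, which is bonded to the ring oxygen. Each alkene carbon has one hydrogen. Two bonds form: C7-C8 joins the methylene end of the nitrone to the carbon beside the carbonyl, and O3-C2 joins the nitrone oxygen to the carbon beside the ring methylene. C7-N5 drops to a single bond, and C8-C2 drops to a single bond. The product has a new ring of O3, N5, C7, C8 and C2, fused to the lactone along C8-C2. N5 and O3 carry no formal charge there, and C2 and C8 are stereocentres. In this class two molecules meet at the saddle point; level, geometries and harmonic frequencies: B3LYP-D3(BJ)/def2-SVP, gas phase; both barriers count from the separated molecules. To the electronic barrier is added the change in zero-point energy, the energy that a molecule's vibrations keep even at absolute zero. A correction of +1.7 kcal/mol leads from this step's barrier of 5.8 kcal/mol in electronic energy to 7.5 kcal/mol with zero-point energy. The class is counted over 319 steps: their median correction is +1.6 kcal/mol, and four in five of them fall between +1.2 kcal/mol and +1.9 kcal/mol; the step told here lies inside that range. Adding 1.6 kcal/mol to the electronic barrier of each of these steps gave the one with zero-point energy to within 0.4 kcal/mol in at least four cases in five: the margin to keep. For this step the sum is 7.4 kcal/mol, the computed barrier 7.5 kcal/mol: a gap of 0.1 kcal/mol, inside the margin.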